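`COC(=O)[C:6]1=[C:9](C(F)(F)F)[CH2:5][N:2]=[N:7][CH2:8]1>>COC(=O)[C:6]([C:9](C(F)(F)F)=[CH2:5])=[CH2:8].[N:2]#[N:7]`

`CC(C)[C:6]1=[C:9](C(F)(F)F)[CH2:5][N:2]=[N:7][CH2:8]1>>CC(C)[C:6]([C:9](C(F)(F)F)=[CH2:5])=[CH2:8].[N:2]#[N:7]`

The pair shown is made of two reactions of a single class: from left to right as drawn, a retro-Diels-Alder loss of dinitrogen from a 3,6-dihydropyridazine to a diene each time.

The one change between the two structures is the group on C6: the methoxycarbonyl member carries a methoxycarbonyl group there, and the isopropyl member carries an isopropyl group. The left-hand side of each reaction is one molecule, a six-membered ring with two neighbouring nitrogen atoms in it. The right-hand side is two molecules, an open-chain diene and dinitrogen. The bond changes are the same in both reactions. C5-N2 breaks and C8-N7 breaks, so the ring is open and neither nitrogen atom is bonded to carbon on the right-hand side. C5-C9 rises to a double bond, and C6-C8 rises to a double bond. C9-C6 drops to a single bond. N7-N2 rises to a triple bond, and that is the dinitrogen molecule. The changed group sits directly on an atom whose bonds change, on both sides of each reaction. On the left-hand side, C6 is a ring carbon next to C9 and next to C8, and C8 holds N7. On the right-hand side, C6 is an inner carbon of the diene, next to C9 and next to the methylene end C8.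

Gas phase and electronic energy are common to the four reaction energies; structures are not part of the comparison: reactants and products are those optimised at B3LYP-D3(BJ)/def2-SVP for both levels; one definition serves both members: right-hand side less left-hand side, taken between the separate, relaxed molecules of the two sides; lower means more negative or less positive, and a lower member is named only where the two differ by more than 1.0 kcal/mol.

At B3LYP/def2-SVP the reaction energy of the methoxycarbonyl member is -33.2 kcal/mol and that of the isopropyl member -31.7 kcal/mol: a difference of 1.5 kcal/mol, and the methoxycarbonyl member lies lower.

At B3LYP-D3(BJ)/def2-SVP the methoxycarbonyl member shows a reaction energy of -29.4 kcal/mol, the isopropyl member one of -27.9 kcal/mol; the difference comes to 1.5 kcal/mol, and the lower value belongs to the methoxycarbonyl member.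

The difference, the isopropyl member's reaction energy less the methoxycarbonyl member's, is what a formal exchange would cost or give: the isopropyl member's reaction forwards together with the methoxycarbonyl member's backwards.

From B3LYP/def2-SVP to B3LYP-D3(BJ)/def2-SVP, +3.8 kcal/mol is the shift of the methoxycarbonyl member's reaction energy and +3.8 kcal/mol that of the isopropyl member's; the difference is +1.5 kcal/mol both times: unchanged to the tenth.

For 315 pairs from 253 reactions of the class, signs aside, the median is 4.3 kcal/mol for a reaction energy's shift and 0.4 kcal/mol for a difference's change, and 0.9 kcal/mol bounds the change in eight pairs out of ten; a lower member can be named at B3LYP/def2-SVP in 237 pairs: at B3LYP-D3(BJ)/def2-SVP the same member is lower in 217, the other in none, and the call is too close in 20; this pair is part of that count.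

For a pair of the class that was not counted, take the difference at B3LYP-D3(BJ)/def2-SVP to be its value at B3LYP/def2-SVP: within 0.9 kcal/mol of that value eight times out of ten; of the 237 ranked pairs the ranking survives in 217; for a single reaction energy the median shift is 4.3 kcal/mol, two times the difference's 0.4 kcal/mol or more; the accuracy of either level is not what these counts test.

In this pair the difference is the same to the tenth at both settings, within the rule's 0.9 kcal/mol; the methoxycarbonyl member stays the lower member, at B3LYP/def2-SVP and at B3LYP-D3(BJ)/def2-SVP.

How often such an estimate holds was counted on some computed cases of the class; for further cases it may hold less often.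

The reaction energies are better taken from ωB97M-V/def2-TZVP, which on the same geometries gives -36.7 kcal/mol for the methoxycarbonyl member and -34.4 kcal/mol for the isopropyl member.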